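What happens, bond by bond, when this nitrophenyl-bearing bicycle gives up its saturated bridge, and what barrier does the step have?

Start with what sits on the reacting atoms in `O=[N+]([O-])c1cccc([C@:7]23[CH:8]=[CH:10][C@H:4]([CH:5]=[CH:3]2)[CH2:6][CH2:9]3)c1>>O=[N+]([O-])c1cccc(-[c:7]2[cH:8][cH:10][cH:4][cH:5][cH:3]2)c1.[CH2:6]=[CH2:9]`. C7 is a bridgehead carbon and carries a benzene ring, and that ring has a nitro group at the position meta to C7. C4, the opposite bridgehead, carries one hydrogen. C3, C5, C8 and C10 each bear one hydrogen, and C6 and C9 are methylene carbons. The step drawn here, read from left to right, is a retro-Diels-Alder loss of an alkene from a bicyclooctadiene to an arene.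

Three bridges join C7 to C4 in the reactant `O=[N+]([O-])c1cccc([C@:7]23[CH:8]=[CH:10][C@H:4]([CH:5]=[CH:3]2)[CH2:6][CH2:9]3)c1`. One runs through C8 and C10, with a double bond between them. A second runs through C3 and C5, again with a double bond. The third runs through C9 and C6 and is saturated. Each pair of bridges closes a six-membered ring. The saturated bridge is the one that leaves. Two bonds break, C7-C9 and C4-C6, one at each bridgehead. C6-C9, a single bond in the reactant, rises to a double bond, and the two methylene carbons depart as ethene, `C=C`. In the ring that stays, C7-C8, C7-C3, C10-C4 and C4-C5 gain double-bond character, while C8-C10 and C5-C3 give up double-bond character. The product `O=[N+]([O-])c1cccc(-[c:7]2[cH:8][cH:10][cH:4][cH:5][cH:3]2)c1` has a new benzene ring, in which C7 bears the nitrophenyl ring and C4 bears its hydrogen. The nitro group stays as drawn on its own ring.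

Electronic energies in the gas phase, barriers from the reactant at its lowest located minimum; both levels on geometries from B3LYP-D3(BJ)/def2-SVP. At B3LYP/def2-SVP this step's barrier is 27.5 kcal/mol, at B3LYP-D3(BJ)/def2-SVP 26.7 kcal/mol: a move by -0.8 kcal/mol. That move has a median of -1.0 kcal/mol in its class (78 steps computed alike) and runs from -1.5 kcal/mol to -0.8 kcal/mol in eight of ten: this step lies at the upper edge of that span. The barrier at B3LYP/def2-SVP with the class's median added came within 0.5 kcal/mol of the barrier at B3LYP-D3(BJ)/def2-SVP in eight of ten or more of these steps: allow for as much on a next step of the class. For this step too the sum came within the allowance: 26.5 kcal/mol, 0.2 kcal/mol from its barrier at B3LYP-D3(BJ)/def2-SVP.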